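`COc1cc[cH:10][c:2](-[c:6]2[c:1]([C:9]#N)c(NC(=O)c3nc4c(s3)CNCC4)cc[cH:8]2)[c:3]1[F:5]`

This molecule has four rings, and two of them, both benzene rings, are joined directly by the single bond C6-C2: `COc1cc[cH:10][c:2](-[c:6]2[c:1]([C:9]#N)c(NC(=O)c3nc4c(s3)CNCC4)cc[cH:8]2)[c:3]1[F:5]`. The ring holding C6 carries a cyano group on C1. The carbon beyond C1 carries an amide nitrogen, and the amide carbonyl leads on to a five-membered ring containing sulfur and nitrogen. That ring is fused to a six-membered ring with a nitrogen bearing a hydrogen. The ring holding C2 carries fluorine on C3 and a methoxy group on the carbon beyond C3.

What happens here is the passage of two linked aromatic rings through a common plane. Every bond stays in place throughout, and the start and the end carry one and the same drawing. OrbMol v2 (a neural network potential) produced the structures and energies. The task is to read the four atoms flanking the axis and to follow them as the rings turn.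

Next to the axis, C8 bears a hydrogen, C1 bears a cyano group, C10 bears a hydrogen and C3 bears a fluorine. The atoms that matter on these positions are C9 in the cyano group, H10 on C10, H8 on C8 and F5 on C3. Going through the plane brings C1 past C10 and C8 past C3. The amide arm and its fused rings ride along with their benzene ring, at the far end of the molecule from the axis. A second flat form, C1 beside C3, was left out.

The drawing leaves several questions open. How far does one ring stand from the other at each end of the motion? Does the axis bond stretch on the way up, and does the ring angle at C2 open? Which atoms come tightest on each edge? How much energy does the passage cost, and do the two ends differ?

The shape comes first. The twist of one ring against the other goes from about 55° in the starting form to 3° at the top of the barrier and to about 55° in the final form. The torsion angle C1-C6-C2-C3 measures 177° at the top of the barrier. In the starting form C6-C2 is 1.48 Å, at the top of the barrier 1.50 Å, in the final form 1.49 Å. In the starting form the angle C6-C2-C3 is 121°, at the top of the barrier 123°, in the final form 120°.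

The two edges follow. On the edge where C1 faces C10, the closest contact at the top of the barrier is C9···H10 at 2.10 Å. At the top of the barrier, where C8 meets C3, H8···F5 is down to 1.94 Å.

The energies come last. The potential approximates ωB97M-V/def2-TZVPD. All the values here belong to this one calculation. Barriers count from the first minimum, in gas-phase electronic energy. The passage through the plane costs a barrier of 9.4 kcal/mol. The barrier belongs to one initial conformer. End minus start is 0.9 kcal/mol, too little to call one the lower.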